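`C[O:4][C:8]1(C)O[O:7][C:9]1(C)C`

Take the ring of four reacting atoms at the saddle point, C8, O7, C9 and O4, and keep it beside the reaction as drawn: `C[O:4][C:8]1(C)O[O:7][C:9]1(C)C>>C[O:4][C:9](C)(C)[C:8]1(C)O[O:7]1`. In this step, as in every member of its class, two carbon-oxygen bonds form and two carbon-oxygen bonds break; the members are steps that start from one molecule, all from two public data sets and recomputed here. For the class it counts which bonds change and which of them share an atom, nothing else in the molecule; no member has more than 9 non-hydrogen atoms.

What do you have on the left? You have a single molecule, a dioxetane: a four-membered ring of C8, an unlabelled oxygen, O7 and C9, with the two oxygens bonded to each other and the two carbons bonded to each other. Which substituents does it carry? C8 holds a methyl group and the methoxy group, whose oxygen is O4, and C9 holds two methyl groups. Which bonds go? C8-O4 breaks, and C9-O7 breaks. Which bonds take their place? C9-O4 forms, and C8-O7 forms. What is new on the right? You now have a three-membered ring, a dioxirane, made of C8 and both oxygens and closed by the new bond C8-O7. C8 now bears C9 as a substituent, and C9 now bears the methoxy group beside its two methyl groups.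

Measured from the minimum at the reactant end of the path, the two barriers share one level, B3LYP-D3(BJ)/def2-SVP in the gas phase, which also gave geometries and harmonic frequencies; in this class one molecule passes through the saddle point. No vibration is ever at rest; what all of them keep at absolute zero is the zero-point energy, and its change enters the barrier. This step's barrier goes from 68.7 kcal/mol in electronic energy to 65.5 kcal/mol with zero-point energy: by -3.2 kcal/mol. Counted over 127 of the class's steps, the correction has a median of -3.4 kcal/mol; the middle four fifths reach from -4.2 kcal/mol to -2.8 kcal/mol; the step told here lies inside that range. With 3.4 kcal/mol taken off, the electronic barrier met the barrier with zero-point energy within 0.8 kcal/mol in at least four of five counted steps; the same serves for a further step of the class. Tried on this step: 68.7 kcal/mol with 3.4 kcal/mol taken off comes to 65.3 kcal/mol; the calculation gives 65.5 kcal/mol: 0.2 kcal/mol off, inside the margin.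

How often such an estimate holds was counted on some computed cases of the class; for further cases it may hold less often.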